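Let us begin with what stands on the board: `CC/[CH:2]=[N+:5](/C)[CH2-:6]` and `CO[C:3]#[C:8]C`. In the first molecule, C2 carries an ethyl group and one hydrogen. N5 carries a methyl group and the formal positive charge, and C6 is a bare methylene end with the formal negative charge. In the second molecule a triple bond joins C3 and C8. C3 carries the methoxy group through its oxygen, and C8 carries a methyl group.

So each partner has two different ends, and we can join those ends in two ways. Each way forms two bonds. On one path C2 bonds to C3 and C6 bonds to C8: `CC/[CH:2]=[N+:5](/C)[CH2-:6].CO[C:3]#[C:8]C>>CC[C@@H:2]1[N:5](C)[CH2:6][C:8](C)=[C:3]1OC`. We call this the methoxy-bearing carbon at substituted carbon path, and its product is `CC[C@H:2]1[C:3](OC)=[C:8](C)[CH2:6][N:5]1C`. On the other path C2 bonds to C8 and C6 bonds to C3: `CC/[CH:2]=[N+:5](/C)[CH2-:6].CO[C:3]#[C:8]C>>CC[C@@H:2]1[N:5](C)[CH2:6][C:3](OC)=[C:8]1C`. We call this the methoxy-bearing carbon at unsubstituted carbon path, and its product is `CC[C@H:2]1[C:8](C)=[C:3](OC)[CH2:6][N:5]1C`. Each product holds a five-membered ring with N5 as its one nitrogen and a double bond between C3 and C8. On both paths C2-N5 drops to a single bond, and C3-C8 goes from triple to double.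

What might we anticipate from the drawings alone? The forecaster reasoned that the ylide would be the more electron-rich partner. It reasoned that the filled orbital of the ylide meeting the empty orbital of the alkyne would be the leading term. The forecaster argued that the ethyl group on C2 would push orbital weight toward C6, and that C6 would be the more nucleophilic end. It thought that the methoxy group would make C3 the electrophilic site of the alkyne. A match of large coefficients would pair C6 with C3 and leave C2 to bond with C8. The forecaster expected that the methoxy-bearing carbon at unsubstituted carbon path would have the lower barrier.

Now for the barriers. Unless the sentence names something else, read every energy as electronic energy at ωB97M-V/def2-TZVP on geometries from B3LYP-D3(BJ)/def2-SVP in the gas phase and every barrier as measured from the separated molecules. The blind forecast that the methoxy-bearing carbon at unsubstituted carbon path would have the lower barrier does not hold: the barrier in electronic energy above the separated molecules at ωB97M-V/def2-TZVP//B3LYP-D3(BJ)/def2-SVP in the gas phase on the methoxy-bearing carbon at unsubstituted carbon path, 3.0 kcal/mol, and that on the methoxy-bearing carbon at substituted carbon path, 3.2 kcal/mol, are about the same.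

Setting the two side by side, the barrier in electronic energy above the separated molecules at ωB97M-V/def2-TZVP//B3LYP-D3(BJ)/def2-SVP in the gas phase of the methoxy-bearing carbon at substituted carbon path and that of the methoxy-bearing carbon at unsubstituted carbon path lie 0.2 kcal/mol apart, which counts as about the same. The methoxy-bearing carbon at unsubstituted carbon path and the methoxy-bearing carbon at substituted carbon path lie too close to name a winner.

What do the two saddle points look like? On each path the reacting atoms C2, C3, C8, C6 and N5 form a ring of five atoms. We fix our terms before we speak of charges and bond orders: charges are IAO charges and bond orders are Wiberg bond orders in the IAO basis, at B3LYP-D3(BJ)/def2-SVP. Where along each path does the saddle point stand? The transition state is early in both paths. We then ask how the two paths compare in the forming bonds and at the two ylide ends. The two paths are about the same in the mean share of their change in bond order that the two forming bonds have made, the charge on C2, the charge on C6 and the synchronicity, all at the transition state.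

That leaves the two alkyne carbons, which the paths bond to opposite ylide ends. On the methoxy-bearing carbon at substituted carbon path we meet C3 with a charge of 0.08 e at the transition state of the methoxy-bearing carbon at substituted carbon path and C8 with a charge of -0.18 e. On the methoxy-bearing carbon at unsubstituted carbon path we meet C3 with a charge of 0.08 e at the transition state of the methoxy-bearing carbon at unsubstituted carbon path and C8 with a charge of -0.18 e.

Now we go on to the two ring products. The reaction energy in electronic energy between the separate, relaxed molecules of the two sides at ωB97M-V/def2-TZVP//B3LYP-D3(BJ)/def2-SVP in the gas phase on the methoxy-bearing carbon at unsubstituted carbon path, -92.1 kcal/mol, is higher than that on the methoxy-bearing carbon at substituted carbon path, -93.3 kcal/mol.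

We take a second look at the two barriers. The barrier in electronic energy above the separated molecules at B3LYP-D3(BJ)/def2-SVP in the gas phase on the methoxy-bearing carbon at unsubstituted carbon path, 0.3 kcal/mol, and that on the methoxy-bearing carbon at substituted carbon path, 0.4 kcal/mol, are about the same.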